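Which bonds change when a chlorine-bearing nitrile oxide meets a cyano group, and in what sequence?

Let us start from the drawing and take it slowly. Here is the step: `Cl[C:1]#[N+:2][O-:5].CN(c1ccccc1)[C:7]#[N:8]>>CN(c1ccccc1)[c:7]1[o:5][n:2][c:1](Cl)[n:8]1`. On the left stands the nitrile oxide. Its carbon, C1, carries the chlorine and is joined by a triple bond to N2. N2 bears a formal positive charge and is joined to O5, which bears a formal negative charge. The other molecule holds the cyano group, a triple bond between C7 and N8. C7 is bonded to an amine nitrogen, and that nitrogen carries a methyl group and a phenyl ring. N8 carries no substituent at all.

On the right, the product as drawn holds a five-membered ring made of O5, N2, C1, N8 and C7. Two bonds form: C1-N8, from the carbon of the nitrile oxide to the nitrogen of the cyano group, and O5-C7, from the oxygen of the nitrile oxide to the carbon of the cyano group. The chlorine stays on C1 and the amine nitrogen stays on C7, so both end up as substituents on the new ring.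

As drawn, from left to right, this step is a 1,3-dipolar cycloaddition of a nitrile oxide to a cyano group.

From here on we need energies and bond orders, and two conventions go with them. Throughout, unless something else is named, barriers are counted from the complex of the two partners and given in electronic energy, in the gas phase, at B3LYP-D3(BJ)/def2-SVP. By bond order is meant the Wiberg bond order in the IAO basis.

Now we follow the path from the reactant end. Where on it does the transition state lie? The transition state is reached at 22% of the stretch of the path in which the bonds change. The atoms to watch there are C1, N8, O5 and C7: once 22% of the stretch of the path in which the bonds change lies behind, the electronic energy at B3LYP-D3(BJ)/def2-SVP in the gas phase has come to 13.6 kcal/mol above the complex of the two partners; C1-N8 measures 2.05 Å (bond order 0.28), O5-C7 measures 2.46 Å (0.15).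

How high is that climb? The calculation gives a 13.6 kcal/mol barrier in electronic energy above the complex of the two partners at B3LYP-D3(BJ)/def2-SVP in the gas phase. Beside it stands a 16.0 kcal/mol barrier in electronic energy above the complex of the two partners at ωB97M-V/def2-TZVP//B3LYP-D3(BJ)/def2-SVP in the gas phase.

How far have the bond changes come at that point? Judged by how far the bond changes have come at the transition state, 18% on average (under 40% early, over 60% late), the transition state is early; the per cent of the stretch says where it lies on the way, which is another measure.

Do C1-N8 and O5-C7 change together, or one after the other? Along the path C1-N8 changes before O5-C7. C1-N8 has made half of its change by 40% of the stretch of the path in which the bonds change, and O5-C7 has made half of its change by 65% of that stretch. The path has a single stage.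

Then look again at C1-N8 and O5-C7: once 96% of the stretch of the path in which the bonds change lies behind, the electronic energy at B3LYP-D3(BJ)/def2-SVP in the gas phase has come to 45.3 kcal/mol below the complex of the two partners; C1-N8 measures 1.39 Å (bond order 1.19), O5-C7 measures 1.50 Å (0.99).

At 96% of that stretch the path is not yet at its end: the energy there lies 16.5 kcal/mol above the minimum at the product end of the path. The calculation finds a reaction energy that comes to -61.8 kcal/mol in electronic energy between the minima at the two ends of the path at B3LYP-D3(BJ)/def2-SVP in the gas phase.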